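Start with the groups on the reacting atoms in `C#[C:4][CH:7](C)[NH:8][C:1](C)=O>>[H]/[N:8]=[CH:7]\C.C#[C:4][C:1](C)=O`: C7 carries a methyl group, a hydrogen and the ethynyl group through C4, while N8 carries a hydrogen and joins C7 to C1, the carbonyl carbon, which has a methyl group of its own. The bonds that change in this step: a carbon-carbon bond forms, a carbon-carbon bond breaks, a carbon-nitrogen bond breaks and a carbon-nitrogen single bond becomes a double bond; the members of its class, steps that start from one molecule, drawn from two public data sets and recomputed here, share this pattern. For the class it counts which bonds change and which of them share an atom, nothing else in the molecule; no member has more than 10 non-hydrogen atoms. What kind of molecule do you have on the left? It is a secondary amide, with a terminal alkyne on the carbon next to its nitrogen. Which bonds change, then? Take C4 to begin with. The C4-C7 bond breaks and the C1-C4 bond forms, and the ethynyl group has a new partner in C1. Now take N8. The C1-N8 bond breaks, which ends the amide link, and C7-N8 rises to a double bond. Where do all these changes lie? They lie on C1, C4, C7 and N8, and at the saddle point these reacting atoms form a ring of four atoms. What is new on the right? You now have two separate molecules. One is the ketone `C#[C:4][C:1](C)=O`, in which C1 bears the ethynyl group where the amide had its nitrogen. The other is the imine `[H]/[N:8]=[CH:7]\C`, in which C7 bears a methyl group and a hydrogen, and N8 bears a single hydrogen. Both barriers count from the minimum at the reactant end of the path, at B3LYP-D3(BJ)/def2-SVP, with geometries and harmonic frequencies of that level, as an ideal gas at 298.15 K and 1 atm; in this class one molecule passes through the saddle point. To reach a free energy of activation the electronic barrier is corrected for zero-point energy, for thermal enthalpy and, through minus the temperature times its change, for entropy. This step's barrier goes from 82.0 kcal/mol in electronic energy to 78.8 kcal/mol in free energy: by -3.2 kcal/mol. The entropy term alone comes to -0.5 kcal/mol: a single molecule keeps its translation and nearly all its rotation on the way to the saddle point. 151 steps of the class are counted: their median correction is -3.0 kcal/mol, and four of five run from -4.1 kcal/mol to -1.5 kcal/mol; this step's correction lies inside that range. To estimate a further step of this class, take 3.0 kcal/mol off its electronic barrier and expect to be within 1.5 kcal/mol, as for at least four in five counted steps. Checked on this step itself: 79.0 kcal/mol from the rule, 78.8 kcal/mol from the calculation, a distance of 0.2 kcal/mol, inside the margin.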